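Student: How high is the barrier for moving the methyl group from the ring nitrogen to the neighbouring ring carbon in this triazole, and what does the saddle point look like?

Tutor: Let me start with what a forecaster had in hand before any calculation. It saw the two drawn structures, the list of bonds that change, and the question. It saw no energy, no length and no bond order. The reactant is `Cc1nnc(N)n1C`, a five-membered ring with three nitrogen atoms, and with labels it reads `C[c:1]1[n:4][n:6][c:2](N)[n:8]1[CH3:5]`. The methyl carbon C5 is attached to the ring nitrogen N8. The ring carbon C1 next to N8 already carries a methyl group of its own, and C2 carries the amino group. In the product `C[C:1]1([CH3:5])[N:4]=[N:6][C:2](N)=[N:8]1` the C5-N8 bond breaks and the C1-C5 bond forms. C1 then bears two methyl groups and four single bonds, and the amino group stays on C2.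

From these drawings the forecaster pictured a three-centre arrangement with C5 bridging C1 and N8. The forecaster reasoned that a bridging methyl carbon would be poorly bonded. It reasoned that carbon should migrate less readily than hydrogen or than a group with lone pairs. The forecaster argued that the cyclic conjugation of the ring would be given up during the shift, and that the amino group and the second methyl group would help only marginally. The barrier was therefore expected to be out of thermal reach. The forecaster thought that the product should lie well above the reactant, so it expected a transition state close to the product in character. The forming bond was expected to be already fairly short. The breaking bond should, to the forecaster, be stretched by a like amount, and it reasoned that this bond would remain the shorter of the two since a carbon-nitrogen bond starts shorter.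

Now to the calculation, beginning with geometry. The path has a single stage, and the saddle point carries a single imaginary frequency of 795i cm-1. The optimised structure there has C1-C5 measuring 1.95 Å at the transition state. The forecast of 1.98 Å for C1-C5 is 0.03 Å longer than the calculated value and counts as a hit. The other arm of the bridge starts from C5-N8 measuring 1.45 Å at the reactant end of the path. The bridge itself shows C5-N8 measuring 1.94 Å at the transition state. For this second arm, the forecast of 1.92 Å for C5-N8 is 0.02 Å shorter than the calculated value and counts as a hit.

Next comes the height of the climb, and a convention is needed for it: barriers are counted from the minimum at the reactant end of the path; unless something else is named they are given in electronic energy, in the gas phase, at ωB97M-V/def2-TZVP//B3LYP-D3(BJ)/def2-SVP. The methyl shift faces a 64.6 kcal/mol barrier in electronic energy above the minimum at the reactant end of the path at ωB97M-V/def2-TZVP//B3LYP-D3(BJ)/def2-SVP in the gas phase. On the energy, the blind forecast of 66.0 kcal/mol for the barrier in electronic energy above the minimum at the reactant end of the path at ωB97M-V/def2-TZVP//B3LYP-D3(BJ)/def2-SVP in the gas phase lies 1.4 kcal/mol over the calculated value and counts as a hit.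

What remains is where the saddle point stands along the way. A word on definitions: bond orders are Wiberg bond orders in the IAO basis and charges are IAO charges, at B3LYP-D3(BJ)/def2-SVP. In those terms, C1-C5 stands at 45% of its change in bond order at the transition state, and C5-N8 stands at 57% of its change in bond order. Over the pair, the two forming and breaking bonds have made 51% of their change in bond order on average. The blind forecast that the transition state would be late does not hold: the saddle point is central.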